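Start with the groups you can read off this drawing, a methyl group, a methoxyphenyl group and a ketone on one ring: `COc1ccccc1[C:4]1=[CH:5][C@H:3](C)[C:6](=[O:9])[CH2:7]1>>COc1ccccc1[C:4](/[CH:5]=[CH:3]/C)=[CH2:7].[C-:6]#[O+:9]`. As drawn, from left to right, this step is a cheletropic loss of carbon monoxide from a cyclic ketone to a diene.

What is the molecule on the left? It is a cyclopentenone, a ring of five carbons that runs C3, C5, C4, C7, C6 and back to C3. C6 is the carbonyl carbon and bears O9. Its two ring neighbours are C3 and C7. What sits on those two? C3 bears a methyl group and one hydrogen, and its configuration is drawn as defined. C7 is a methylene group with its two hydrogens. The ring double bond lies between C4 and C5, and you can see that each of its ends touches one of those neighbours: C5 is bonded to C3, and C4 to C7. C5 bears one hydrogen. C4 bears the aryl ring, a benzene ring with a methoxy group on the carbon next to the one bonded to C4.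

Which bonds change? Two bonds break, C3-C6 and C7-C6, and these are the two ring bonds of the carbonyl carbon. C6 leaves with O9 as carbon monoxide, and C6-O9 rises to a triple bond. In the same step C5-C4 drops to a single bond, while C3-C5 and C4-C7 each rise to a double bond. What is new on the right? An open-chain diene, with C7 as a terminal methylene group and C3-C5 drawn trans.

Counted from the reactant at its lowest located minimum: electronic energies, gas phase, geometries from B3LYP-D3(BJ)/def2-SVP throughout. This step's barrier reads 53.8 kcal/mol at M06-2X/def2-TZVP and 55.8 kcal/mol at ωB97M-V/def2-TZVP, a move by +2.0 kcal/mol. For that change the class's median is +2.4 kcal/mol over 378 steps computed alike; eight of ten lie between +2.0 kcal/mol and +2.7 kcal/mol; this step lies at the lower edge of that span. For a next step of this class computed alike: add the class's median to the barrier at M06-2X/def2-TZVP and allow for 0.4 kcal/mol: so near the sum came to the barrier at ωB97M-V/def2-TZVP in eight of ten or more of these steps. On this step itself 53.8 kcal/mol with the median added gives 56.2 kcal/mol, 0.4 kcal/mol from the 55.8 kcal/mol at ωB97M-V/def2-TZVP: within that allowance.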